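Which bonds change in the step `C[C:4]#[N+:9][CH-:6][C:1](C)=[C:7](C)[CH3:3]>>C/[CH:4]=[N:9]/[CH:6]=[C:1](/C)[C:7](C)=[CH2:3]`, and how does the shift of its computed barrier stand in its class? C4 carries a methyl group and a triple bond to N9, which bears the positive formal charge. N9 is joined to C6, a carbon with one hydrogen and the negative formal charge. C6 is joined to C1, which carries a methyl group and a double bond to C7. C7 carries a methyl group and C3, a second methyl carbon, which holds H3. As drawn, from left to right, this step is a [1,6] shift of hydrogen from a methyl group, cis to the dipole on the far carbon of the vinyl group, to the nitrile carbon of a C-vinyl nitrile ylide, giving a 2-azatriene. The H3-C3 bond breaks and the H3-C4 bond forms. C3-C7 rises to a double bond, C7-C1 drops to a single bond, and C1-C6 rises to a double bond. The triple bond at C4 is drawn as a double bond in the product, which bears no formal charges and has a methylene end at C3. Barriers are told in electronic energy, at B3LYP-D3(BJ)/def2-SVP; a barrier is counted from the reactant at its lowest located minimum; the geometries are those optimised in the gas phase, and a solvent model enters by single-point energies on them. In the gas phase this step's barrier is 12.5 kcal/mol; in a conductor-like polarizable continuum model of toluene it is 13.2 kcal/mol; that makes a shift of +0.7 kcal/mol. Across the 166 steps counted in this class, the median shift of the barrier is +0.6 kcal/mol; eight of ten lie between +0.4 kcal/mol and +0.8 kcal/mol; this step belongs to those counted and lies within that span. As for a further step of this class, the barrier in the conductor-like model of toluene is estimated as the one in the gas phase plus 0.6 kcal/mol, the margin being 0.2 kcal/mol, the span's greatest distance from the median; the margin speaks of the shift alone and leaves open whether the continuum model is right. On the present step 12.5 kcal/mol plus 0.6 kcal/mol comes out at 13.1 kcal/mol; in the conductor-like model of toluene the calculation finds 13.2 kcal/mol, a distance of 0.1 kcal/mol, inside the margin; without the 0.6 kcal/mol of the rule the gap is 0.7 kcal/mol.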